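In the reactant `CC(C)C[C:2]#[C:7][C:4](C)(C)[O:8][S:1]C`, two methyl groups sit on C4, an isobutyl group sits on C2 and a methyl group sits on S1. The product is `CC(C)C[C:2]([S@:1](C)=[O:8])=[C:7]=[C:4](C)C`. The step drawn here, read from left to right, is a [2,3]-sigmatropic rearrangement of a propargylic sulfenate to an allenyl sulfoxide. Each side is a single neutral open-chain molecule, and the two are isomers. The reactant is an alkyne whose triple bond joins C2 and C7, with the tertiary carbon C4 next to C7. Oxygen O8 bridges C4 and the divalent sulfur S1. One bond is new on the product side: C2-S1 forms, joining sulfur to the alkyne carbon that bears the isobutyl group. One bond is gone: C4-O8 breaks, which leaves O8 attached to sulfur alone. C7-C4 rises to a double bond, and O8-S1 rises to a double bond. C2-C7, drawn triple in the reactant, is drawn double in the product. C2, C7 and C4 now make up an allene with C7 at its centre, and S1 is a sulfoxide sulfur, drawn with a defined configuration. At the transition state, S1, O8, C4, C7 and C2 form a ring of five atoms. In this class one molecule becomes another; the geometries, the harmonic frequencies and the energies all come from one level, B3LYP-D3(BJ)/def2-SVP in the gas phase; for both reaction energies the reactant side's energy is taken off the product side's: a difference between the reactant and the product, each at its lowest located minimum. This step's reaction energy is 7.1 kcal/mol in electronic energy and 6.5 kcal/mol with zero-point energy: a correction of -0.6 kcal/mol. The correction is a change in zero-point energy, the energy that every vibration keeps even at absolute zero: no molecule is gained or lost here, so the correction reflects stiffer or softer vibrations, not more or fewer of them. Whatever the class, over 14,077 computed steps in which one molecule becomes another, the largest with 26 non-hydrogen atoms, the middle one of the corrections is 0.0 kcal/mol; four in five stay between -0.9 kcal/mol and +1.8 kcal/mol; so a step of no known class is estimated by its electronic reaction energy unchanged, with 1.8 kcal/mol as the margin. The 89 steps counted for this class have their median correction at -1.0 kcal/mol, and four in five of the corrections lie between -1.2 kcal/mol and -0.4 kcal/mol; this step's own correction lies inside that range. For a further step of the class: take 1.0 kcal/mol off its electronic reaction energy to obtain the one with zero-point energy; margin 0.6 kcal/mol, that range's farthest reach from its median; both margins are on the correction between the two kinds of energy, neither on the level's own error. This step by the coarser rule: 7.1 kcal/mol unchanged, against 6.5 kcal/mol from the calculation, a gap of 0.6 kcal/mol, inside that rule's margin of 1.8 kcal/mol. The class's rule yields 7.1 kcal/mol less 1.0 kcal/mol, that is 6.1 kcal/mol, and leaves 0.4 kcal/mol to the computed 6.5 kcal/mol: inside the class's margin of 0.6 kcal/mol; on this step the class's rule is the closer of the two. By experiment this kind of rearrangement runs downhill, even where a calculation makes it uphill: in solution, propargylic sulfenates as a rule turn wholly into the allenyl sulfoxides.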